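`CC[C@]1(C)C[C@@H:3]2[CH:1]=[N:6][C@@:5]1(C(=O)OC)[N:8]=[N:9]2>>CC[C@]1(C)C[CH:3]=[CH:1][N:6]=[C:5]1C(=O)OC.[N:9]#[N:8]`

`COC(=O)[C@:5]12[C@](C)(C(C)=O)C[C@H:3]([CH:1]=[N:6]1)[N:9]=[N:8]2>>COC(=O)[C:5]1=[N:6][CH:1]=[CH:3]C[C@@]1(C)C(C)=O.[N:9]#[N:8]`

Read from left to right, both reactions drawn here are of one class: each is a retro-Diels-Alder loss of dinitrogen from the bridged adduct of an azine and an alkene or allene.

What stays the same in the ethyl member and the acetyl member is the bridged core. Two bridgehead carbons, C3 and C5, are joined by three bridges of two atoms each: C1 with N6, N9 with N8, and a methylene carbon with a quaternary carbon. The methylene carbon is bonded to C3 and the quaternary carbon to C5. C1 and N6 share a double bond, as do N8 and N9. C5 carries a methyl ester group, C3 a hydrogen, and the quaternary carbon a methyl group.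

In both members C5-N8 and N9-C3 break, and no bond forms as drawn. In the same step C5-N6 rises to a double bond, C3-C1 rises to a double bond, C1-N6 drops to a single bond, and N8-N9 rises to a triple bond.

The one group that is changed is the remaining substituent on the quaternary carbon: an ethyl group in the ethyl member, an acetyl group in the acetyl member. It stands on the carbon next to C5, an atom that gives up a bond. The quaternary carbon keeps all four of its bonds.

Each member gives dinitrogen, made of N8 and N9, and a dihydropyridine. This second product is a ring of six atoms with one nitrogen, and the quaternary carbon stays in it with both its substituents.

Gaps of 1.0 kcal/mol or less are left uncalled; the numbers compared are electronic energies at B3LYP-D3(BJ)/def2-SVP; both members' barriers are counted from the reactant at its lowest located minimum; the geometries come from the gas phase for both media.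

The ethyl member's barrier stands at 5.4 kcal/mol and the acetyl member's at 6.4 kcal/mol in the gas phase; with 1.0 kcal/mol between the two, the barriers are too close to call.

The barriers in a conductor-like polarizable continuum model of toluene are 6.1 kcal/mol for the ethyl member and 7.4 kcal/mol for the acetyl member: the ethyl member has the lower barrier, by 1.3 kcal/mol.

Set against the gas phase, the conductor-like model of toluene moves the ethyl member's barrier by +0.7 kcal/mol and the acetyl member's by +1.0 kcal/mol; taken as the acetyl member's barrier less the ethyl member's, the gap is +1.0 kcal/mol in the gas phase and +1.3 kcal/mol in the conductor-like model of toluene, a move of 0.3 kcal/mol.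

For the 416 pairs counted in this class, which 385 reactions make up, a barrier's move has a median size of 1.0 kcal/mol, a gap's move one of 0.1 kcal/mol, and eight of ten gaps move by no more than 0.2 kcal/mol; of the 71 pairs whose gap is called in the gas phase, the order in the conductor-like model of toluene is the same in 58, the reverse in none and too close to call in 13; this pair is among those counted.

As for a further pair of this class, carry the gap over from the gas phase to the conductor-like model of toluene unchanged and allow 0.2 kcal/mol, which covers eight cases of ten; against a gap's 0.1 kcal/mol, a barrier's own median move is 1.0 kcal/mol: twice as much or more; these numbers leave aside how near the continuum model comes to the truth.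

For this pair the gap's move is 0.3 kcal/mol: beyond the 0.2 kcal/mol that covers eight cases of ten; too close to call in the gas phase, the pair's order is called in the conductor-like model of toluene: the ethyl member has the lower barrier.

How often such an estimate holds was counted on some computed cases of the class; for further cases it may hold less often.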